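`COC(=O)CS(=O)(=O)[N:9]=[S@@:7](C)[CH2:5][CH3:4]`

Look at the drawing with me before any energy comes up. At the centre stands S7, a sulfur that carries a methyl group, an ethyl group and a nitrogen, N9. The ethyl group is bonded through its methylene carbon C5, and its terminal carbon C4 holds the hydrogen H4. N9 in turn carries a sulfonyl group, and the sulfonyl sulfur bears a methylene that leads on to a methyl ester. S7 and N9 are drawn with a double bond.

Now the whole reaction, labels included: `COC(=O)CS(=O)(=O)[N:9]=[S@@:7](C)[CH2:5][CH3:4]>>[CH2:4]=[CH2:5].COC(=O)CS(=O)(=O)[NH:9][S:7]C`.

What changes between the two sides? H4-N9 forms. H4-C4 breaks. C5-S7 breaks. C4-C5 rises to a double bond, and S7-N9 drops to a single bond. So the ethyl group leaves as an alkene, and N9 ends up holding H4 while it stays bonded to S7 and its methyl group.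

As drawn, from left to right, this step is a syn elimination of a sulfilimine over five centres, the nitrogen taking the beta hydrogen, giving an alkene and a sulfenamide.

Now two questions for you. How high is the saddle point between these two ends? And when somebody quotes the barrier, which number do they mean, given that one saddle point can carry several correct numbers?

Let us agree on the terms: here the level is ωB97M-V/def2-TZVP//B3LYP-D3(BJ)/def2-SVP in the gas phase, energies are told in electronic energy and a barrier is measured from the reactant at its lowest located minimum, save where something else is named. In these terms the calculation finds a barrier of 36.5 kcal/mol at ωB97M-V/def2-TZVP//B3LYP-D3(BJ)/def2-SVP in the gas phase, in electronic energy, above the reactant at its lowest located minimum.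

What do you get with zero-point energy included? You get a barrier of 32.5 kcal/mol at ωB97M-V/def2-TZVP//B3LYP-D3(BJ)/def2-SVP in the gas phase, in electronic energy with zero-point energy, above the reactant at its lowest located minimum. Next stop is enthalpy, and there the saddle point has a barrier of 32.4 kcal/mol at ωB97M-V/def2-TZVP//B3LYP-D3(BJ)/def2-SVP in the gas phase, in enthalpy, above the reactant at its lowest located minimum.

The quantity of activation that enters the rate constant is the gap between the transition state and the reactant at a given temperature and standard state, with the thermal motion of both counted in. What is it for this step? The harmonic treatment of the vibrations gives a barrier of 32.7 kcal/mol at ωB97M-V/def2-TZVP//B3LYP-D3(BJ)/def2-SVP in the gas phase, in free energy (harmonic, 1 atm), above the reactant at its lowest located minimum.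

Does the handling of the low modes matter? Treated after Grimme, they give a barrier of 32.5 kcal/mol at ωB97M-V/def2-TZVP//B3LYP-D3(BJ)/def2-SVP in the gas phase, in free energy (low modes after Grimme, 1 atm), above the reactant at its lowest located minimum.

Last comes the standard state. With the harmonic treatment you read a barrier of 32.7 kcal/mol at ωB97M-V/def2-TZVP//B3LYP-D3(BJ)/def2-SVP in the gas phase, in free energy (harmonic, 1 M), above the reactant at its lowest located minimum. With the low modes after Grimme you read a barrier of 32.5 kcal/mol at ωB97M-V/def2-TZVP//B3LYP-D3(BJ)/def2-SVP in the gas phase, in free energy (low modes after Grimme, 1 M), above the reactant at its lowest located minimum.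

Where does the step lead? The step has a reaction energy of 4.8 kcal/mol at ωB97M-V/def2-TZVP//B3LYP-D3(BJ)/def2-SVP in the gas phase, in electronic energy, between the minima at the two ends of the path. It also has a reaction energy of -3.9 kcal/mol at B3LYP-D3(BJ)/def2-SVP in the gas phase, in electronic energy, between the minima at the two ends of the path.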